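Notes to self, reading the drawing before anything else. The dipole is `COC(=O)[N-:4][N+:5](C)=[CH2:7]`: N4 has a formal minus and carries the ester group, N5 beside it has a formal plus and a methyl group, and N5 is double-bonded to the methylene carbon C7. Its partner is `OC[C:1]#[CH:6]`: C1 bears the hydroxymethyl group, C6 bears one hydrogen, and a triple bond joins them. The alkyne has two different ends, so two orientations exist.

On one path, `COC(=O)[N-:4][N+:5](C)=[CH2:7].OC[C:1]#[CH:6]>>COC(=O)[N:4]1[N:5](C)[CH2:7][CH:6]=[C:1]1CO`, C7-C6 forms and N4-C1 forms. This is the substituted carbon at nitrogen path, with product `COC(=O)N1C(CO)=CCN1C`. On the other, `COC(=O)[N-:4][N+:5](C)=[CH2:7].OC[C:1]#[CH:6]>>COC(=O)[N:4]1[N:5](C)[CH2:7][C:1](CO)=[CH:6]1`, C7-C1 forms and N4-C6 forms. This is the substituted carbon at carbon path, with product `COC(=O)[N:4]1[CH:6]=[C:1](CO)[CH2:7][N:5]1C`. On both, C7-N5 drops to a single bond and the triple bond between C1 and C6 becomes a double bond. Both products hold a five-membered ring.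

From the structures alone, the forecaster reasoned that N4 would be the nucleophilic end of the dipole. It reasoned that C7 beside the positive nitrogen would be the electrophilic end. The terminal C6 was expected to carry the larger donor coefficient and to be the more exposed site on the alkyne. The forecaster thought that pairing C7 with C6 would suit both orbital polarity and access at the carbon end. It argued that the alternative would force the methylene carbon onto the substituted carbon and would put nitrogen on the less favorable terminus. The forecaster expected that the substituted carbon at nitrogen path would have the lower barrier. It guessed a size for the gap between the two barriers as well.

What follows is electronic energy at ωB97M-V/def2-TZVP on geometries from B3LYP-D3(BJ)/def2-SVP in the gas phase, with each barrier counted from the separated molecules, wherever nothing else is named. The blind forecast that the substituted carbon at nitrogen path would have the lower barrier holds: the barrier in electronic energy above the separated molecules at ωB97M-V/def2-TZVP//B3LYP-D3(BJ)/def2-SVP in the gas phase on the substituted carbon at carbon path, 5.9 kcal/mol, is higher than that on the substituted carbon at nitrogen path, 2.1 kcal/mol. As to the size of the gap, the blind forecast of 2.0 kcal/mol for the gap by which the substituted carbon at nitrogen path would lie below the other, both barriers taken in electronic energy above the separated molecules at ωB97M-V/def2-TZVP//B3LYP-D3(BJ)/def2-SVP in the gas phase, came out 1.8 kcal/mol too small, which counts as a hit.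

With both barriers on the page, on to the saddle points. The optimised structure on the first path shows 2.27 Å for C7-C6 and 2.40 Å for N4-C1 at the transition state of the substituted carbon at nitrogen path. On the second path the two distances are 2.34 Å for C7-C1 and 2.22 Å for N4-C6 at the transition state of the substituted carbon at carbon path.

For the ranking of the two paths, the substituted carbon at nitrogen path is favoured over the substituted carbon at carbon path, of the paths computed, and the barrier in electronic energy above the separated molecules at ωB97M-V/def2-TZVP//B3LYP-D3(BJ)/def2-SVP in the gas phase of the substituted carbon at carbon path lies 3.8 kcal/mol above that of the substituted carbon at nitrogen path.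

Now the two saddle points side by side, one question at a time. Bond orders are Wiberg bond orders in the IAO basis, at B3LYP-D3(BJ)/def2-SVP. How far have the forming bonds come on each path? The mean share of their change in bond order that the two forming bonds have made at the transition state of the substituted carbon at nitrogen path, 22%, and that at the transition state of the substituted carbon at carbon path, 25%, are about the same. And how evenly do the two bonds move within a path? The synchronicity at the transition state of the substituted carbon at carbon path, 0.98, is larger than that at the transition state of the substituted carbon at nitrogen path, 0.78. At the transition state of the substituted carbon at carbon path, C7-C1 and N4-C6 are about equally far along. Where does each saddle point sit along its path? The transition state is early in both paths.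

Two energy comparisons remain for these notes. The product side comes next: the reaction energy in electronic energy between the separate, relaxed molecules of the two sides at ωB97M-V/def2-TZVP//B3LYP-D3(BJ)/def2-SVP in the gas phase on the substituted carbon at nitrogen path, -72.1 kcal/mol, is lower than that on the substituted carbon at carbon path, -68.9 kcal/mol. Last, the barriers once more: the barrier in electronic energy above the separated molecules at B3LYP-D3(BJ)/def2-SVP in the gas phase on the substituted carbon at carbon path, 0.9 kcal/mol, is higher than that on the substituted carbon at nitrogen path, -4.4 kcal/mol.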